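`CC[N+:9](=[CH2:7])[O-:5].C[C:2]#[CH:4]`

I start with the ring. At the saddle point the reacting atoms form a ring of five: C7, N9, O5, C2, C4. Let me see where they come from. One molecule is `CC[N+:9](=[CH2:7])[O-:5]`. It holds C7, N9 and O5 in a row, with a formal plus on N9, a formal minus on O5, and an ethyl group on N9. The other molecule is `C[C:2]#[CH:4]`. It holds the triple bond C4-C2, with a methyl group on C2 and a hydrogen on C4.

Now the product, `CC[N:9]1[CH2:7][CH:4]=[C:2](C)[O:5]1`. I read off what changes. C7-C4 forms. O5-C2 forms. Two new bonds, then, and none breaks. C7-N9 drops to a single bond. The carbon-carbon triple bond is drawn as a double bond in the product. The methyl carbon ends up next to oxygen. The formal charges are gone. I commit to that: one step, written `CC[N+:9](=[CH2:7])[O-:5].C[C:2]#[CH:4]>>CC[N:9]1[CH2:7][CH:4]=[C:2](C)[O:5]1`.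

Now I need an energy, and an energy needs a convention. Here it is: what follows is electronic energy at B3LYP-D3(BJ)/def2-SVP in the gas phase wherever nothing else is named, with each barrier counted from the separated molecules. The saddle point and the minima on both sides were optimised there, and every other level is a single point on those structures.

How high is the barrier at the geometry's own level? The calculation returns a barrier in electronic energy above the separated molecules at B3LYP-D3(BJ)/def2-SVP in the gas phase that comes to 8.8 kcal/mol. And what does the step release? I find a reaction energy of -50.6 kcal/mol in electronic energy between the separate, relaxed molecules of the two sides at B3LYP-D3(BJ)/def2-SVP in the gas phase.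

What is left when the dispersion term is taken away? That single point yields a barrier in electronic energy above the separated molecules at B3LYP/def2-SVP//B3LYP-D3(BJ)/def2-SVP in the gas phase that comes to 14.9 kcal/mol. Stated as a shift, at B3LYP-D3(BJ)/def2-SVP, in electronic energy, the D3(BJ) dispersion term lowers the barrier, counted from the separated molecules, by 6.1 kcal/mol. The reaction side comes out as a reaction energy of -45.7 kcal/mol in electronic energy between the separate, relaxed molecules of the two sides at B3LYP/def2-SVP//B3LYP-D3(BJ)/def2-SVP in the gas phase.

Next I keep the dispersion term and change the basis set. What does the barrier read now? The computed value is a barrier in electronic energy above the separated molecules at B3LYP-D3(BJ)/def2-TZVP//B3LYP-D3(BJ)/def2-SVP in the gas phase that comes to 13.1 kcal/mol. As for the shift, set against B3LYP-D3(BJ)/def2-SVP, B3LYP-D3(BJ)/def2-TZVP//B3LYP-D3(BJ)/def2-SVP raises the barrier, counted from the separated molecules, by 4.3 kcal/mol, both in electronic energy in the gas phase. Beside it stands a reaction energy of -43.7 kcal/mol in electronic energy between the separate, relaxed molecules of the two sides at B3LYP-D3(BJ)/def2-TZVP//B3LYP-D3(BJ)/def2-SVP in the gas phase.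

One level remains, with another functional and another basis set. What does it say of the reaction? It has a reaction energy of -50.0 kcal/mol in electronic energy between the separate, relaxed molecules of the two sides at M06-2X/6-311+G(d,p)//B3LYP-D3(BJ)/def2-SVP in the gas phase. For the saddle point I get a barrier in electronic energy above the separated molecules at M06-2X/6-311+G(d,p)//B3LYP-D3(BJ)/def2-SVP in the gas phase that comes to 13.0 kcal/mol. Against the geometry's own level, set against B3LYP-D3(BJ)/def2-SVP, M06-2X/6-311+G(d,p)//B3LYP-D3(BJ)/def2-SVP raises the barrier, counted from the separated molecules, by 4.3 kcal/mol, both in electronic energy in the gas phase.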